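`N#Cc1ccc([N:8]=[N+:1]=[N-:2])cc1.C/[CH:9]=[CH:7]\[N+](=O)[O-]`

I begin with the ring of reacting atoms at the saddle point: five atoms, N8, N1, N2, C7 and C9. Now the step as drawn: `N#Cc1ccc([N:8]=[N+:1]=[N-:2])cc1.C/[CH:9]=[CH:7]\[N+](=O)[O-]>>C[C@H:9]1[N:8](c2ccc(C#N)cc2)[N:1]=[N:2][C@H:7]1[N+](=O)[O-]`. I read the left side. The azide chain runs N8, N1, N2, and N8 carries the benzene ring with the cyano group at the para position. The alkene is C9 and C7. C9 carries the methyl group and C7 carries the nitro group. I read the right side. N8 now holds C9, N2 now holds C7, and the product has a five-membered ring. The step drawn here, read from left to right, is a 1,3-dipolar cycloaddition of an azide to an alkene. Two bonds form: N8-C9 and N2-C7. N8-N1 drops to a single bond. C9-C7 drops to a single bond.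

That settles the structures. Now I fix the geometry. The saddle point and the minima on both sides were optimised at B3LYP-D3(BJ)/def2-SVP. Every other level here is a single point on those geometries. How high is the barrier? How much energy does the step give back? What does each level make of the same structures? Energies are given in electronic energy at B3LYP-D3(BJ)/def2-SVP in the gas phase and a barrier is counted from the separated molecules, unless something else is named.

I take the geometry's own level. The calculation gives a 12.8 kcal/mol barrier at B3LYP-D3(BJ)/def2-SVP in the gas phase, in electronic energy, above the separated molecules. For the step itself I have a reaction energy of -24.7 kcal/mol at B3LYP-D3(BJ)/def2-SVP in the gas phase, in electronic energy, between the separate, relaxed molecules of the two sides.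

Next comes PBE0-D3(BJ)/def2-SVP. This single point gives a 12.6 kcal/mol barrier at PBE0-D3(BJ)/def2-SVP//B3LYP-D3(BJ)/def2-SVP in the gas phase, in electronic energy, above the separated molecules. For the step itself I get a reaction energy of -32.3 kcal/mol at PBE0-D3(BJ)/def2-SVP//B3LYP-D3(BJ)/def2-SVP in the gas phase, in electronic energy, between the separate, relaxed molecules of the two sides. How far has the barrier shifted? From B3LYP-D3(BJ)/def2-SVP to PBE0-D3(BJ)/def2-SVP//B3LYP-D3(BJ)/def2-SVP the barrier, counted from the separated molecules, moves by 0.2 kcal/mol: the two values count as about the same; both barriers are in electronic energy in the gas phase.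

One level remains: ωB97X-D/def2-TZVP. The single point there yields a 20.4 kcal/mol barrier at ωB97X-D/def2-TZVP//B3LYP-D3(BJ)/def2-SVP in the gas phase, in electronic energy, above the separated molecules. For the step itself I note a reaction energy of -25.4 kcal/mol at ωB97X-D/def2-TZVP//B3LYP-D3(BJ)/def2-SVP in the gas phase, in electronic energy, between the separate, relaxed molecules of the two sides. What is the shift against the geometry's own level? From B3LYP-D3(BJ)/def2-SVP to ωB97X-D/def2-TZVP//B3LYP-D3(BJ)/def2-SVP the barrier, counted from the separated molecules, rises by 7.6 kcal/mol; both barriers are in electronic energy in the gas phase.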